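The reactant `C[CH:3](O[C:9](N)=[O:1])[C:4](N)=O` carries two carbonyl groups around one carbon. C3 bears a methyl group, a hydrogen, the primary amide carbon C4 and the ester oxygen of a carbamate. That oxygen leads on to C9, which holds an amino group and the carbonyl oxygen O1. C4 has its own amino group and its own carbonyl oxygen.

What has to happen to reach `C[CH:3]1O[C:9]1(N)[O:1][C:4](N)=O`? C3-C4 breaks. C4-O1 forms, so the amide carbon moves from carbon to oxygen. C3-C9 forms, and with the ester oxygen these two carbons make up a ring of three atoms as drawn. C9-O1 drops to a single bond. The four reacting atoms C3, C4, O1 and C9 form a ring of four atoms at the transition state.

What would one expect from the structures alone? The forecaster reasoned that cutting a carbon-carbon bond, giving up a carbonyl group and making a small ring would cost the molecule dearly, so that the barrier should be very high. The forecaster thought that O1 would be made nucleophilic by the amino group and the ester oxygen on C9, and that C4 would be the most electrophilic site within its reach. It therefore expected O1 to reach for C4 at the outset, with C3 expected to swing over to C9 only afterwards. The forecaster pictured a path in two discernible stages around one transition state. It reasoned that the bond cleavage and the ring closure would dominate the energy, so that the transition state should look like the product.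

Two conventions are needed to follow the path. For the energies, what follows is electronic energy at B3LYP-D3(BJ)/def2-SVP in the gas phase wherever nothing else is named, with each barrier counted from the minimum at the reactant end of the path. For the bonds, by bond order is meant the Wiberg bond order in the IAO basis.

Where do the four atoms stand at the start of the stretch? The thing to look at is the distance from O1 to C4 beside the bond that C4 still has to C3: 1% into the stretch of the path in which the bonds change, the electronic energy at B3LYP-D3(BJ)/def2-SVP in the gas phase stands at 32.9 kcal/mol above the minimum at the reactant end of the path; C3-C9 is 2.28 Å long (bond order 0.01), C4-O1 is 2.13 Å long (0.09), C3-C4 is 1.69 Å long (0.86).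

Next, look at the top of the path, at the same three contacts. There, 58% into that stretch the energy stands at 92.7 kcal/mol; C3-C9 is 2.08 Å long (bond order 0.22), C4-O1 is 1.48 Å long (0.75), C3-C4 is 2.48 Å long (0.17).

How high is that top? The path's own level yields a barrier in electronic energy above the minimum at the reactant end of the path at B3LYP-D3(BJ)/def2-SVP in the gas phase that comes to 92.7 kcal/mol. A single-point energy on the same geometry leads to a barrier in electronic energy above the minimum at the reactant end of the path at ωB97M-V/def2-TZVP//B3LYP-D3(BJ)/def2-SVP in the gas phase that comes to 92.9 kcal/mol. On the height, the blind forecast of 62.0 kcal/mol for the barrier in electronic energy above the minimum at the reactant end of the path at B3LYP-D3(BJ)/def2-SVP in the gas phase was 30.7 kcal/mol too low.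

Which of the two new bonds is made before the other? The blind forecast that C4-O1 would change before C3-C9 along the path holds: along the path C4-O1 changes before C3-C9. The old carbon-carbon bond can be set beside the ring closure as well: along the path C3-C9 lags behind C3-C4.

Does the path fall into separate parts? As to its shape, the blind forecast that the path would run in two stages does not hold: along the path the bonds change in one stage.

Where on the way from reactant to product does the transition state lie? The forecast that the transition state would be late does not hold: judged by how far the bond changes have come, the transition state is central.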